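`C[C:6]1=[C:7](C(F)(F)F)[C@H:1]2[CH:10]=[CH:8][C@@H:9]1[C:4](=O)[O:3]2`

A methyl group sits on C6 and a trifluoromethyl group on C7, and a double bond joins C6 to C7. C7 is bonded to the bridgehead C1, and C1 carries the ring oxygen O3. C6 is bonded to the other bridgehead, C9, and C9 carries the carbonyl carbon C4. C4 and O3 are bonded to each other, so a two-atom bridge links C1 and C9. On the other side of the six-membered carbon ring, C8 and C10 carry one hydrogen each and share a second double bond.

The step as drawn is `C[C:6]1=[C:7](C(F)(F)F)[C@H:1]2[CH:10]=[CH:8][C@@H:9]1[C:4](=O)[O:3]2>>O=[C:4]=[O:3].C[c:6]1[cH:9][cH:8][cH:10][cH:1][c:7]1C(F)(F)F`. The step drawn here, read from left to right, is a retro-Diels-Alder loss of carbon dioxide from the bicyclic adduct of a 2-pyrone and an alkyne. Two bonds break, C9-C4 and C1-O3. C4 and O3 leave as carbon dioxide, and the six-membered ring ends as a benzene ring.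

What should happen, judging by these structures alone? The forecaster reasoned that the benzene ring and the loss of so stable a small molecule would make the step strongly exothermic, so the transition state should sit early. It reasoned that C1-O3 would be the weaker of the two bonds, and it expected C1-O3 to change ahead of C9-C4. The forecaster pictured one concerted passage over one transition state, since the second bond should weaken while the first stretched. The forecaster judged the height of the barrier from comparable steps that end in an aromatic ring.

Now the path itself. Unless something else is named, an energy here is an electronic energy at B3LYP-D3(BJ)/def2-SVP in the gas phase, and a barrier is counted from the minimum at the reactant end of the path. By bond order is meant the Wiberg bond order in the IAO basis, by charge the IAO charge. The atoms to watch are C4, C9, C1 and O3. In the calculation, 2% into the stretch of the path in which the bonds change, the electronic energy at B3LYP-D3(BJ)/def2-SVP in the gas phase stands at 4.5 kcal/mol above the minimum at the reactant end of the path; C9-C4 is 1.57 Å long (bond order 0.87), C1-O3 is 1.58 Å long (0.82).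

Where does the transition state lie? The transition state comes at 35% of the stretch of the path in which the bonds change. The blind forecast that the transition state would be early holds: the two breaking bonds have made 39% of their change in bond order at the transition state, on average: by that measure (under 40% early, over 60% late) it is early; where it lies on the way, in per cent of the stretch, is another measure.

How high is the climb? The calculation gives a 19.4 kcal/mol barrier in electronic energy above the minimum at the reactant end of the path at ωB97M-V/def2-TZVP//B3LYP-D3(BJ)/def2-SVP in the gas phase. The path itself carries a 15.0 kcal/mol barrier in electronic energy above the minimum at the reactant end of the path at B3LYP-D3(BJ)/def2-SVP in the gas phase. The blind forecast of 27.0 kcal/mol for the barrier in electronic energy above the minimum at the reactant end of the path at B3LYP-D3(BJ)/def2-SVP in the gas phase was 12.0 kcal/mol too high.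

Do C1-O3 and C9-C4 change together or one after the other? C1-O3 is half changed at 36% of the stretch of the path in which the bonds change, and C9-C4 is half changed at 50% of that stretch. The blind forecast that C1-O3 would change before C9-C4 along the path has the numbers leaning its way: they put C1-O3 ahead, though not by enough on every measure for a firm call.

How many stages does the path run in? The forecast that the path would run in one stage holds: along the path the bonds change in one stage.

Beyond the transition state, C4, C9, C1 and O3 are the atoms to look at again. On the computed path, 49% into the stretch of the path in which the bonds change, the electronic energy at B3LYP-D3(BJ)/def2-SVP in the gas phase stands at 11.8 kcal/mol above the minimum at the reactant end of the path; C9-C4 is 1.88 Å long (bond order 0.47), C1-O3 is 2.04 Å long (0.26).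

At 49% of that stretch the path is not yet at its end: the energy there lies 64.3 kcal/mol above the minimum at the product end of the path. Overall the step comes to a -52.5 kcal/mol reaction energy in electronic energy between the minima at the two ends of the path at B3LYP-D3(BJ)/def2-SVP in the gas phase.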